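Start at the reactant end of the path, before any bond has started to change, and write the whole step out: `CC(=O)c1ccccc1-[n:5]1[n:1][n:7][c:2](C)[n:6]1>>CC(=O)c1ccccc1[N-:5][N+:6]#[C:2]C.[N:1]#[N:7]`. The starting material is `CC(=O)c1ccccc1-n1nnc(C)n1`, and the right-hand side holds `CC#[N+][N-]c1ccccc1C(C)=O` and `N#N`. The step drawn here, read from left to right, is a loss of dinitrogen from a 2,5-disubstituted tetrazole to a nitrile imine.

Look first at the starting material. It has a benzene ring with two neighbouring substituents: an acetyl group on one ring carbon and, on the carbon next to it, the tetrazole, joined through N5. The tetrazole is a five-membered ring of four nitrogens and one carbon. Walk round it and you meet N5, N1, N7, C2, N6, and then N5 again. C2 carries a methyl group. N1, N7 and N6 carry no substituent. The acetyl group stands on the benzene ring, next door to the carbon that holds N5, and it is bonded to no atom of the tetrazole.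

Now the bonds. Two bonds break, C2-N7 and N5-N1, and both belong to the tetrazole ring. Cut those two and the ring comes apart into two fragments. One fragment is the pair N1 and N7, and N1-N7 ends as the triple bond of dinitrogen. The other is the chain N5, N6, C2, and in it C2-N6 ends as the triple bond drawn in the nitrile imine. Read atom by atom, C2 parts with N7 and keeps N6 and its methyl group. N5 parts with N1 and keeps N6 and the benzene ring. N1 and N7 each part with one ring neighbour and keep each other. No pair of atoms that stands apart in the reactant ends up bonded on the right-hand side. The reactant is drawn with no formal charges, and the nitrile imine is drawn with a negative charge on N5 and a positive charge on N6. The acetyl group and the benzene ring reach the product as they started.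

How far a bond has come means the share that it has made of its change in Wiberg bond order between the path's two ends; energies are electronic, at B3LYP-D3(BJ)/def2-SVP, in the gas phase, counted from the minimum at the reactant end of the path. 36.6 kcal/mol up to the saddle point, +13.5 kcal/mol from end to end of the path. The saddle point in numbers: C2-N7 1.78 Å (bond order 0.53) and N5-N1 2.20 Å (bond order 0.29). On the mean the two breaking bonds have come 69% of their way at the saddle point; the 215 steps of its class computed alike show a median of 68%, eight of ten between 67% and 70%: this step lies at the upper edge of that span, within a point of its end. Halved at the median of their reaction energies, +18.9 kcal/mol, these steps show a median of 68% at the saddle points of the less uphill half and of 68% in the other half: within a point of each other: in this class the two halves do not part; this step is of the less uphill half. Beside two other classes computed alike, from the most downhill on, each with its median reaction energy and the median of how far the bonds have come at its saddle points: a gas-phase shift of a hydrogen from oxygen to silicon within the Lewis adduct of a silylene with a single water or alcohol molecule, the second half of the insertion into the O-H bond, 39 steps: -55.9 kcal/mol, 60%; a propargyl Claisen-type [3,3]-sigmatropic rearrangement to an allene, 120 steps: -24.9 kcal/mol, 38%; this step's class, 215 steps: +18.9 kcal/mol, 68%. On a next step of this step's class allow for 2 points to either side of the class's median: eight of ten or more of its steps lie within that.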